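How high is the barrier when this sulfur-oxygen unit adds across the alkene, and how far does that barrier differ from one setting to another?

Let us go patiently and start with the drawing: `CC(C)/[CH:8]=[S+:5]/[O-:9].C/[CH:3]=[CH:7]/c1ccco1>>CC(C)[C@@H:8]1[S:5][O:9][C@@H:3](C)[C@@H:7]1c1ccco1`. On the left stands a three-atom chain of C8, S5 and O9. C8 carries an isopropyl group and one hydrogen, and it is double-bonded to S5. S5 bears a formal positive charge, and O9, bonded only to S5, bears a formal negative charge. The second partner is an alkene with a double bond between C3 and C7. C3 carries a methyl group and one hydrogen. C7 carries one hydrogen and a furan ring, joined through the ring carbon next to the furan oxygen. The methyl group and the furan ring are drawn trans across the double bond.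

Now read the right-hand side. The chain and the alkene have joined into one ring of five atoms as drawn, running C8, S5, O9, C3, C7 and back to C8. C8 is now bonded to C7, the carbon with the furan ring, and O9 to C3, the carbon with the methyl group. Two bonds form, C8-C7 and O9-C3, both in the same step. C8-S5 drops to a single bond, and so does C7-C3. S5-O9 is drawn as a single bond on both sides, and the formal charges on S5 and O9 are gone from the drawn product. The isopropyl group stays on C8, the methyl group on C3 and the furan ring on C7, outside the new ring. C8, C3 and C7 are stereocentres as drawn. At the saddle point the reacting atoms form a ring of five atoms, and the shape of the transition state is exo. Endo and exo go by the alkene's methyl group here, and not by its aryl group.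

Each number in a solvent rests on single points at the gas-phase geometries, in electronic energy at B3LYP-D3(BJ)/def2-SVP, and is set against the gas phase; the barrier is counted from the complex of the two partners; up to 0.5 kcal/mol counts as about the same. For this exo saddle point the calculation gives a barrier of 14.3 kcal/mol in the gas phase. In the conductor-like model acetonitrile raises the barrier by 0.9 kcal/mol and toluene raises it by 0.5 kcal/mol: the second counts as about the same as in the gas phase. In SMD acetonitrile raises the barrier by 0.6 kcal/mol and toluene raises it by 0.4 kcal/mol: the second counts as about the same as in the gas phase. For each solvent the two continuum models, the conductor-like one and SMD, give barriers within 0.5 kcal/mol of each other. Charges are IAO charges. The labelled atoms are C8, S5 and O9 of the three-atom chain and C3 and C7 of the alkene; at them C8-C7 and O9-C3 form, and C8-S5 and C7-C3 drop to single bonds. At the transition state the labelled atoms bear 0.52 e less charge, signs aside, than at the reactant end of the path. In every 100 steps computed alike whose labelled atoms bear over 0.10 e less charge, signs aside, at the transition state, acetonitrile in the conductor-like model lowers the barrier in 31, raises it in 34 and leaves it about the same in 35: this step belongs to the 34 with the higher barrier; in SMD acetonitrile raises this step's barrier. The def2-SVP basis is too small for the bonds of oxidised sulfur. On the same geometries the more reliable ωB97M-V/def2-TZVP gives this step a gas-phase barrier of 21.7 kcal/mol.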